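`O=[c:1]1[o:5][n:7][c:2](-[c:8]2ccc(-c3ccccc3F)cc2)[o:6]1`

The ring on the left has a carbonyl oxygen on C1 and a para-substituted phenyl ring on C2, attached through C8: `O=[c:1]1[o:5][n:7][c:2](-[c:8]2ccc(-c3ccccc3F)cc2)[o:6]1>>O=[C:1]=[O:5].Fc1ccccc1-c1cc[c:8]([N:7]=[C:2]=[O:6])cc1`. The step drawn here, read from left to right, is a loss of carbon dioxide from a dioxazolone to an isocyanate (the Lossen type).

The five ring atoms of the dioxazolone are C1, O5, N7, C2 and O6. C1 is the carbonyl carbon: it is bonded to both ring oxygens, O5 and O6, and its own carbonyl oxygen stands outside the ring. O5 is bonded to N7, and N7 carries a double bond to C2 and no substituent. C2 is bonded to O6 and holds the one substituent of the ring, the phenyl ring attached through C8. That phenyl ring carries, para to C8, a second phenyl ring with a fluorine ortho to the link between the two rings. None of the reacting atoms bears a hydrogen, and no bond in the outer ring or to the fluorine changes.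

Three bonds break: C1-O6, N7-O5 and C8-C2. The five-membered ring is gone in the products. One bond forms, C8-N7, between two atoms that are unconnected in the reactant. O5-C1 rises to a double bond, and so does C2-O6. C1 now bears its two oxygens, each by a double bond, as carbon dioxide. In the isocyanate, the ring carbon C8 bears nitrogen in place of carbon, and C2 bears N7 and O6, each by a double bond, with no carbon substituent left on it.

B3LYP-D3(BJ)/def2-SVP, gas phase, for energies, geometries and harmonic frequencies alike; in this class one molecule passes through the saddle point, and both barriers count from the reactant at its lowest located minimum. Vibrations keep half a quantum each even at absolute zero: the zero-point energy; its change on the way to the saddle point goes into the barrier. 42.2 kcal/mol in electronic energy, 38.9 kcal/mol with zero-point energy: a correction of -3.3 kcal/mol. 233 reactions of the class are counted: their median correction is -3.2 kcal/mol, and four of five run from -3.3 kcal/mol to -3.0 kcal/mol. Among these reactions a correction of -3.2 kcal/mol brought the electronic barrier to the one with zero-point energy, within a margin of 0.2 kcal/mol, in at least four cases in five. What the median correction gives here, 39.0 kcal/mol, misses the computed 38.9 kcal/mol by 0.1 kcal/mol: inside the margin.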